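One formate ester, `C[CH2:8][C@@H:2](C#N)[O:6][CH:1]=[O:5]`, stands at the start of two rival paths; the second path draws it as `C[CH2:8][C@H:2](C#N)[O:6][CH:1]=[O:5]`, with the opposite configuration at C2. The two drawings are mirror images, and either enantiomer can take either path. The E-alkene path is written `C[CH2:8][C@@H:2](C#N)[O:6][CH:1]=[O:5]>>C/[CH:8]=[CH:2]/C#N.[O:6]=[CH:1][OH:5]`, and the Z-alkene path is written `C[CH2:8][C@H:2](C#N)[O:6][CH:1]=[O:5]>>C/[CH:8]=[CH:2]\C#N.[O:6]=[CH:1][OH:5]`. The labels carry over from one path to the other. C2 bears the cyano group and the ester oxygen O6, and its neighbour C8 is the methylene carbon of the ethyl group, with H8 as one of its hydrogens. The formyl carbon C1 links O6 to the carbonyl oxygen O5.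

Reading across the arrow, H8-O5 forms, H8-C8 breaks and C2-O6 breaks, on both paths alike. C8-C2 rises to a double bond, O6-C1 rises to a double bond and C1-O5 drops to a single bond. The carbonyl oxygen of the ester takes up the hydrogen, and the ester oxygen stays on C1 as the carbonyl oxygen of formic acid, `O=CO`. C2 keeps the cyano group and C8 keeps its methyl group.

What separates the paths is the name of the alkene that leaves: `C/[CH:8]=[CH:2]/C#N`, with methyl and cyano groups on opposite sides of the new double bond, or `C/[CH:8]=[CH:2]\C#N`, with both on one side. At the transition state of each path, the reacting atoms form a ring of six atoms, running from H8 through C8, C2, O6, C1 and O5 and closing on H8.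

Two questions are open. Does the name of the alkene show in the energies of the two paths? And does it show in the transition states themselves?

What follows is electronic energy at ωB97M-V/def2-TZVP on geometries from B3LYP-D3(BJ)/def2-SVP in the gas phase, with each barrier counted from the reactant at its lowest located minimum, wherever nothing else is named. Between the two ends of the reaction, the calculation finds that the reaction energy in electronic energy between the separate, relaxed molecules of the two sides at ωB97M-V/def2-TZVP//B3LYP-D3(BJ)/def2-SVP in the gas phase on the E-alkene path, 11.0 kcal/mol, and that on the Z-alkene path, 10.5 kcal/mol, are about the same. For the height of the two transition states, the barrier in electronic energy above the reactant at its lowest located minimum at ωB97M-V/def2-TZVP//B3LYP-D3(BJ)/def2-SVP in the gas phase on the E-alkene path, 54.4 kcal/mol, and that on the Z-alkene path, 54.4 kcal/mol, are about the same. Set directly against each other, the barrier in electronic energy above the reactant at its lowest located minimum at ωB97M-V/def2-TZVP//B3LYP-D3(BJ)/def2-SVP in the gas phase of the Z-alkene path and that of the E-alkene path lie 0.0 kcal/mol apart, which counts as about the same. On the question of a winner, the E-alkene path and the Z-alkene path lie too close to name a winner.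

The transition states come next, and bond orders are Wiberg bond orders in the IAO basis and charges are IAO charges, at B3LYP-D3(BJ)/def2-SVP. How far have the three forming and breaking bonds moved at each saddle point, and what charge do H8, C8, C2, O6 and O5 carry there? The two paths are about the same in the mean share of their change in bond order that the three forming and breaking bonds have made, the charge on H8, the charge on C8, the charge on C2, the charge on O6, the charge on O5 and the synchronicity, all at the transition state. As for the place of the saddle point along the path, the transition state is central in both paths.

The two transition states also carry a second pair of barriers in the calculation: the barrier in electronic energy above the reactant at its lowest located minimum at B3LYP-D3(BJ)/def2-SVP in the gas phase on the E-alkene path, 48.2 kcal/mol, and that on the Z-alkene path, 48.0 kcal/mol, are about the same.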